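The question is which bonds change in the reaction below, where its transition state lies and how high its barrier stands.

The molecule on the left, `[BH3-:3][NH3+:8]`, has B3 and N8 bonded to each other. B3 carries H3 and two other hydrogens, and N8 carries H8 and two other hydrogens. B3 bears a formal negative charge and N8 a formal positive charge. In the second molecule, `COC[C:9](c1cccc(Cl)c1)=[O:2]`, the reacting atoms are those of the carbonyl group, with C9 double-bonded to O2. Next to C9 sit a methoxymethyl group and a benzene ring with a chlorine atom meta to C9.

The whole reaction as drawn is `[BH3-:3][NH3+:8].COC[C:9](c1cccc(Cl)c1)=[O:2]>>[BH2:3][NH2:8].COC[C@H:9](c1cccc(Cl)c1)[OH:2]`. On the right, `[BH2:3][NH2:8]` stands uncharged as drawn. In `COC[C@H:9](c1cccc(Cl)c1)[OH:2]`, O2 carries the former H8 and C9 carries the former H3, so C9 bears four different groups.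

As drawn, from left to right, this step is a transfer of two hydrogens from an amine borane to a carbonyl group.

Two bonds form, H8-O2 and H3-C9, and two break, H8-N8 and B3-H3, in the same step. C9-O2 drops to a single bond.

Two definitions are needed to follow these bonds. Bond orders are Wiberg bond orders in the IAO basis and charges are IAO charges. The level is B3LYP-D3(BJ)/def2-SVP in the gas phase and the energies are given in electronic energy, unless something else is named; a barrier is counted from the complex of the two partners.

The atoms to watch along the path are H8, passing from N8 to O2, and H3, passing from B3 to C9. In the calculation, 24% into the stretch of the path in which the bonds change, the electronic energy at B3LYP-D3(BJ)/def2-SVP in the gas phase stands at 11.8 kcal/mol above the complex of the two partners; H8-O2 is 1.53 Å long (bond order 0.16), H3-C9 is 1.68 Å long (0.18), H8-N8 is 1.06 Å long (0.73), B3-H3 is 1.25 Å long (0.75).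

Where does the transition state lie? The transition state comes at 38% of the stretch of the path in which the bonds change, and judged by how far the bond changes have come, the transition state is early.

How high does the path stand there? The calculation gives a barrier in electronic energy above the complex of the two partners at B3LYP-D3(BJ)/def2-SVP in the gas phase that comes to 14.2 kcal/mol. Beside it stands a barrier in electronic energy above the complex of the two partners at ωB97M-V/def2-TZVP//B3LYP-D3(BJ)/def2-SVP in the gas phase that comes to 16.3 kcal/mol.

Do the two bonds at H8, H8-O2 and H8-N8, change together or one after the other? Along the path H8-O2 and H8-N8 change together.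

Which has come further at the transition state, B3-H3 or H8-N8? B3-H3 is further along than H8-N8 at the transition state.

And how do the two bonds at H3, B3-H3 and H3-C9, compare there? At the transition state, B3-H3 and H3-C9 are about equally far along.

Along the path the bonds change in one stage.

Turn now to N8 and B3, the atoms that give up H8 and H3. Then, in the calculation, 76% into the stretch of the path in which the bonds change, the electronic energy at B3LYP-D3(BJ)/def2-SVP in the gas phase stands at 2.2 kcal/mol below the complex of the two partners; H8-O2 is 0.98 Å long (bond order 0.77), H3-C9 is 1.12 Å long (0.81), H8-N8 is 1.81 Å long (0.10), B3-H3 is 1.73 Å long (0.11).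

The point at 76% of that stretch is not the path's end: its energy stands 10.2 kcal/mol above the minimum at the product end of the path. The step has a reaction energy in electronic energy between the minima at the two ends of the path at B3LYP-D3(BJ)/def2-SVP in the gas phase that comes to -12.4 kcal/mol.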